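The forecaster could see the structures and the bonds that change, and it could see no number of the calculation. The step as drawn is `FC(F)(F)[C:10]([CH:5]=[C:7]=[O:2])=[O:6].Cl[C:1]#[CH:3]>>FC(F)(F)[c:10]1[cH:5][c:7](=[O:2])[c:1](Cl)[cH:3][o:6]1`. As drawn, from left to right, this step is a [4+2] cycloaddition of an alpha-oxoketene with an alkyne to a 4H-pyran-4-one. Partner A is `[O:2]=[C:7]=[CH:5][C:10](=[O:6])C(F)(F)F`, which bears O2, C5, O6, C7 and C10, and partner B is `[CH:3]#[C:1]Cl`, which bears C1 and C3. In partner A the atoms O6, C10, C5 and C7 form a chain, and the two ends of that chain, O6 and C7, become bonded to C3 and C1 of partner B. Bonds O6-C3 and C7-C1 form. C7 carries O2, which stays as the exocyclic carbonyl oxygen of the product, and C10 carries the trifluoromethyl group. C1 carries the chlorine and C3 the hydrogen. The product holds a six-membered ring with O6 as its one ring oxygen.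

The forecaster reasoned that the ketene carbon C7 was the most electrophilic site of partner A. It reasoned that the trifluoromethyl group on C10 pulled further density from the chain. The forecaster expected C7-C1 to stand at a short distance at the transition state, and it expected O6-C3 to stay long. The forecaster judged the climb by how such ketenes react with unactivated alkynes, and it assumed no solvent help for a polarized transition state. It concluded that the large exothermicity of the ring closure and the long O6-C3 contact would put the transition state early.

For the carbon-carbon contact, the calculated path ends with a C7-C1 distance of 1.48 Å at the product end of the path, and the saddle point has a C7-C1 distance of 2.19 Å at the transition state. The forecast of 2.05 Å for C7-C1 came out 0.14 Å too short, which counts as a hit. For the carbon-oxygen contact, the path ends with an O6-C3 distance of 1.35 Å at the product end of the path, and the saddle point has an O6-C3 distance of 2.14 Å at the transition state. The forecast of 2.60 Å for O6-C3 came out 0.46 Å too long.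

Next come the bonds of the two partners at that point. Bond orders are Wiberg bond orders in the IAO basis, at B3LYP-D3(BJ)/def2-SVP. Inside partner A the optimised structure has a bond order of 2.03 for O2-C7 at the transition state, a bond order of 1.39 for C5-C7 and a bond order of 1.59 for O6-C10. Beside them stand a bond order of 1.28 for C10-C5 and, in partner B, a bond order of 2.42 for C3-C1. The bond order of C7-C1 at the transition state, 0.28, is larger than that of O6-C3, 0.22. Along the path the bonds change in one stage. O6-C3 has covered 20% of the way to its product bond order at the transition state, and C7-C1 has covered 27% of the way to its product bond order. The two forming bonds have made 23% of their change in bond order on average. The blind forecast that the transition state would be early holds: this is an early transition state.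

What remains is the energy of the whole step and of the climb. Barriers are counted from the separated molecules; unless something else is named they are given in electronic energy, in the gas phase, at ωB97M-V/def2-TZVP//B3LYP-D3(BJ)/def2-SVP. The ring closure brings a reaction energy in electronic energy between the separate, relaxed molecules of the two sides at ωB97M-V/def2-TZVP//B3LYP-D3(BJ)/def2-SVP in the gas phase that comes to -59.9 kcal/mol. Two orbital pairings are open to the separated partners. Partner A has the LUMO of partner A at -2.3 eV at B3LYP-D3(BJ)/def2-SVP, and partner B has the HOMO of partner B at -7.5 eV at B3LYP-D3(BJ)/def2-SVP. The gap from the HOMO of partner A to the LUMO of partner B at B3LYP-D3(BJ)/def2-SVP, 8.9 eV, is larger than the gap from the HOMO of partner B to the LUMO of partner A at B3LYP-D3(BJ)/def2-SVP, 5.3 eV. At the saddle point each partner has paid for its change of shape. The electronic distortion energy of partner A at B3LYP-D3(BJ)/def2-SVP in the gas phase, 13.7 kcal/mol, and that of partner B, 13.8 kcal/mol, are about the same. The 13.7 kcal/mol of electronic energy to distort partner A, the 13.8 kcal/mol of electronic energy to distort partner B and the electronic interaction energy of -10.5 kcal/mol between them add up to the barrier of 17.0 kcal/mol in electronic energy above the separated molecules at B3LYP-D3(BJ)/def2-SVP in the gas phase. For a polar medium, going from the gas phase to the SMD (solvation model based on density) continuum model of acetonitrile at B3LYP-D3(BJ)/def2-SVP, in electronic energy, raises the barrier, counted from the separated molecules, by 1.9 kcal/mol. For a medium of toluene, going from the gas phase to the SMD (solvation model based on density) continuum model of toluene at B3LYP-D3(BJ)/def2-SVP, in electronic energy, moves the barrier, counted from the separated molecules, by 0.9 kcal/mol, which counts as about the same. Across the methods, with the saddle point and the minima on both sides kept as optimised at B3LYP-D3(BJ)/def2-SVP, the barrier in electronic energy above the separated molecules in the gas phase comes to 17.0 kcal/mol at B3LYP-D3(BJ)/def2-SVP, 20.6 kcal/mol at B3LYP-D3(BJ)/def2-TZVP, 24.8 kcal/mol at M06-2X/6-311+G(d,p), 23.2 kcal/mol at ωB97X-D/def2-SVP and 25.0 kcal/mol at ωB97M-V/def2-TZVP. The blind forecast of 22.0 kcal/mol for the barrier in electronic energy above the separated molecules at ωB97M-V/def2-TZVP//B3LYP-D3(BJ)/def2-SVP in the gas phase came out 3.0 kcal/mol too low.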